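`CNC(=O)[CH2:2][CH2:3][S@@:5](C)=[O:8]`

Take the bonds H2-O8, H2-C2 and C3-S5 in the reaction `CNC(=O)[CH2:2][CH2:3][S@@:5](C)=[O:8]>>CNC(=O)[CH:2]=[CH2:3].C[S:5][OH:8]`: which have to be made, and which have to be broken? The step drawn here, read from left to right, is a sulfoxide syn elimination. Read the two sides and you have the answer. H2-O8 forms, while H2-C2 and C3-S5 break. You can see that H2 passes from C2 to O8, C2-C3 rises to a double bond, and S5-O8 drops to a single bond. What is the reactant, `CNC(=O)[CH2:2][CH2:3][S@@:5](C)=[O:8]`? It is a sulfoxide: S5 carries a methyl group, O8 and the chain that starts at C3. C3 is a methylene group between S5 and C2, and C2 is a methylene group bound to the amide carbonyl carbon, with a methyl group on the amide nitrogen. And the products? You get the unsaturated amide `[CH2:3]=[CH:2]C(=O)NC`, in which C3 is the methylene end of the double bond and C2 bears the amide carbonyl carbon. Beside it stands methanesulfenic acid `C[S:5][OH:8]`, in which S5 bears the methyl group and O8, and O8 bears the former H2.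

By reaction energy is meant the difference between the separate, relaxed molecules of the two sides; the comparison is of electronic energies in the gas phase; the two levels differ in how the energy is computed, not in the structures: the geometries are those of B3LYP-D3(BJ)/def2-SVP. For this step the calculation gives a reaction energy of 8.8 kcal/mol at B3LYP/def2-SVP and of 16.9 kcal/mol at B3LYP-D3(BJ)/def2-SVP; the shift is +8.1 kcal/mol. Within the class, over 87 counted steps, shifts run from +6.2 kcal/mol to +11.4 kcal/mol in eight cases of ten, with a median of +7.5 kcal/mol; this step is among those counted and lies inside that span. For a further step of this class, the reaction energy at B3LYP-D3(BJ)/def2-SVP is estimated as the one at B3LYP/def2-SVP plus 7.5 kcal/mol, usually to within 3.9 kcal/mol, as far as that span reaches from the median; what the margin covers is the shift's spread among the counted steps, not the error of either level. Worked on this step, 8.8 kcal/mol plus 7.5 kcal/mol makes 16.3 kcal/mol, against 16.9 kcal/mol at B3LYP-D3(BJ)/def2-SVP, a gap of 0.6 kcal/mol, inside the margin.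

How often such an estimate holds was counted on some computed cases of the class; for further cases it may hold less often.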